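The forecaster reasoned that the closure would build a ring of four atoms with a ring of three atoms fused onto it. It reasoned that such a bicycle should cost a great deal of energy, so the transition state should lie near the product side of the path.

What do the structures themselves show? The reactant is `C/[C:2](N)=[N:4]/C[C:5](=[O:8])O` and the product is `C[C@@:2]1(N)[O:8][C@:5]2(O)C[N:4]21`. C5-N4 forms and C2-O8 forms. C5-O8 drops to a single bond, and C2-N4 drops to a single bond. The four reacting atoms C2, O8, C5 and N4 make up a ring of four atoms. N4 and C5 are also joined through one methylene carbon, so the new C5-N4 bond closes a ring of three atoms as well.

How high should the barrier be? The forecaster argued that two double bonds adding across each other would be electronically disfavoured. It thought that the one-carbon tether would keep the two double bonds from lining up comfortably. The forecaster held that the amino group on C2 should make that carbon a poorer target for attack, while the carbonyl oxygen was thought to be a weak attacking atom. The forecaster concluded that nothing in the substitution would ease the cost, so the barrier was expected to be very large.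

How long should the forming bonds be at the saddle point? The forecaster expected both to be short for a ring closure of this type. It guessed that C2-O8 would be the shorter of the two. The forecaster reasoned that N4 would have to pyramidalise while the ring of three atoms closes, so C5-N4 was expected to stay longer.

Now the geometry. The calculation gives a saddle point with 1.61 Å for C5-N4 and 1.90 Å for C2-O8 at the transition state, and with a single imaginary frequency of 539i cm-1. The guess that C2-O8 would be the shorter of the two forming bonds does not hold. For reference, the calculation gives C5-N4 measuring 1.48 Å at the product end of the path and C2-O8 measuring 1.50 Å.

How far have the bonds changed? Here bond orders are Wiberg bond orders in the IAO basis and charges are IAO charges, at B3LYP-D3(BJ)/def2-SVP. By this count, C5-N4 has covered 76% of the way to its product bond order at the transition state, and C2-O8 has covered 47% of the way to its product bond order. Along the path the bonds change in one stage.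

Now the energies. In what follows, energies are given in electronic energy at ωB97M-V/def2-TZVP//B3LYP-D3(BJ)/def2-SVP in the gas phase, unless something else is named, and a barrier is counted from the minimum at the reactant end of the path. The calculation gives a barrier of 63.0 kcal/mol in electronic energy above the minimum at the reactant end of the path at ωB97M-V/def2-TZVP//B3LYP-D3(BJ)/def2-SVP in the gas phase. For the whole step it gives a reaction energy of 52.4 kcal/mol in electronic energy between the minima at the two ends of the path at ωB97M-V/def2-TZVP//B3LYP-D3(BJ)/def2-SVP in the gas phase.

On the position of the saddle point: the blind forecast that the transition state would be late holds: the saddle point is late.

On the height of the climb: the blind forecast of 58.0 kcal/mol for the barrier in electronic energy above the minimum at the reactant end of the path at ωB97M-V/def2-TZVP//B3LYP-D3(BJ)/def2-SVP in the gas phase came out 5.0 kcal/mol too low.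

On the carbon-nitrogen distance: the blind forecast of 1.85 Å for C5-N4 at the transition state came out 0.24 Å too long.

On the carbon-oxygen distance: the forecast of 1.75 Å for C2-O8 came out 0.15 Å too short, which counts as a hit.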